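`CC(C)[N:8]=[N+:1]=[N-:4].C[C:6]#[C:5]c1ccoc1`

The ring to keep in view has five atoms: N8, N1 and N4 of `CC(C)[N:8]=[N+:1]=[N-:4]`, C5 and C6 of `C[C:6]#[C:5]c1ccoc1`. Trace the azide chain: N8 carries the isopropyl group, N1 is the middle atom with the formal plus charge, N4 is the bare end with the formal minus charge. On the alkyne, C5 carries the furan ring and C6 carries the methyl group. Note to self: the two ends of the triple bond bear different groups, and the two ends of the azide do too, so the ring can close in two ways.

Path 2 is drawn as `CC(C)[N:8]=[N+:1]=[N-:4].C[C:6]#[C:5]c1ccoc1>>CC(C)[n:8]1[n:1][n:4][c:6](C)[c:5]1-c1ccoc1`. Two bonds form here, N8-C5 and N4-C6, and the product is `C[c:6]1[n:4][n:1][n:8](C(C)C)[c:5]1-c1ccoc1`, a triazole with the furan ring on the carbon bonded to N8 and the methyl group on the carbon bonded to N4. Path 1 is drawn as `CC(C)[N:8]=[N+:1]=[N-:4].C[C:6]#[C:5]c1ccoc1>>CC(C)[n:8]1[n:1][n:4][c:5](-c2ccoc2)[c:6]1C`. Two bonds form here as well, N8-C6 and N4-C5, and the product is `C[c:6]1[c:5](-c2ccoc2)[n:4][n:1][n:8]1C(C)C`, with the two groups swapped: methyl on the carbon bonded to N8, furan ring on the carbon bonded to N4. No bond breaks in either drawing: N8-N1, N1-N4 and C5-C6 stay in the new ring.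

The bond orders are of Wiberg's kind, in the IAO basis, at B3LYP-D3(BJ)/def2-SVP. With that settled, the open points for both paths: how far has each new bond come at the transition state? Are the two new bonds of one path equally far along, or is one of them out in front? How high is each barrier above the separated molecules, and how wide is the gap between them?

Start with path 2, the one that joins N8 to the furan-bearing carbon. N8-C5 has made 21% of its change in bond order at the transition state of path 2, and N4-C6 has made 23% of its change in bond order. Does either bond stand out? At the transition state of path 2, N4-C6 and N8-C5 are about equally far along.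

Over to path 1, where N8 joins the methyl-bearing carbon. N8-C6 has made 21% of its change in bond order at the transition state of path 1, and N4-C5 has made 22% of its change in bond order. And this pair? At the transition state of path 1, N4-C5 and N8-C6 are about equally far along.

Now the energies. Energies are given in electronic energy at ωB97M-V/def2-TZVP//B3LYP-D3(BJ)/def2-SVP in the gas phase and a barrier is counted from the separated molecules, unless something else is named. Each path has its barrier at the transition state just followed, and the two go side by side: the barrier in electronic energy above the separated molecules at ωB97M-V/def2-TZVP//B3LYP-D3(BJ)/def2-SVP in the gas phase on path 2, 20.1 kcal/mol, and that on path 1, 20.7 kcal/mol, are about the same. For the gap, the barrier in electronic energy above the separated molecules at ωB97M-V/def2-TZVP//B3LYP-D3(BJ)/def2-SVP in the gas phase of path 1 and that of path 2 lie 0.6 kcal/mol apart, which counts as about the same. So is there a winner to write down? Path 2 and path 1 lie too close to name a winner.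

What tells the two transition states apart? Position along the path comes next: the transition state is early in both paths. Then the bond changes at the saddle points: the two paths are about the same in the mean share of their change in bond order that the two forming bonds have made and the synchronicity, all at the transition state. What differs, as drawn, is which carbon meets which nitrogen: the furan-bearing C5 meets N8 on path 2 and N4 on path 1.

Now the products. The reaction energy in electronic energy between the separate, relaxed molecules of the two sides at ωB97M-V/def2-TZVP//B3LYP-D3(BJ)/def2-SVP in the gas phase on path 2, -73.0 kcal/mol, and that on path 1, -73.4 kcal/mol, are about the same. And the barriers once more: the barrier in electronic energy above the separated molecules at B3LYP-D3(BJ)/def2-SVP in the gas phase on path 2, 14.7 kcal/mol, and that on path 1, 15.0 kcal/mol, are about the same.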